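Which bonds have to be made in `COC(=O)[CH:1]=[N+:2]=[N-:3].O=[N+]([O-])[C:7]1=[CH:9]CCC1>>COC(=O)[C@H:1]1[N:2]=[N:3][C@@:7]2([N+](=O)[O-])CCC[C@@H:9]12`? Two new bonds form: C1-C9 and N3-C7. Look at the atoms involved. C1 is the diazo carbon and carries the ester group. C7 is the ring carbon that carries the nitro group, and C9 is its neighbour across the ring double bond. And what gives way on the two sides of the arrow? C1-N2 drops to a single bond, and C9-C7 drops to a single bond. All of this you can read from the drawing.

As drawn, from left to right, this step is a 1,3-dipolar cycloaddition of a diazo compound to an alkene.

Now bring in the calculation. The saddle point and the minima on both sides were optimised at B3LYP-D3(BJ)/def2-SVP, the geometry's own level, and every other level you meet here is a single point on those geometries. At the saddle point the reacting atoms form a ring of five atoms. So what is open? How high does this saddle point lie? How far does that number differ from level to level? And what energy does the whole step release?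

Let us fix the convention: unless something else is named, barriers are counted from the separated molecules and given in electronic energy, in the gas phase, at B3LYP-D3(BJ)/def2-SVP.

Take the shifts now, one level at a time. What does B3LYP/6-31G(d) do? With B3LYP-D3(BJ)/def2-SVP as the reference, B3LYP/6-31G(d)//B3LYP-D3(BJ)/def2-SVP gives a barrier, counted from the separated molecules, that is 9.7 kcal/mol higher, in electronic energy in the gas phase. And PBE0-D3(BJ)/def2-SVP? With B3LYP-D3(BJ)/def2-SVP as the reference, PBE0-D3(BJ)/def2-SVP//B3LYP-D3(BJ)/def2-SVP moves the barrier, counted from the separated molecules, by no more than 0.6 kcal/mol, in electronic energy in the gas phase: the two values count as about the same. What happens when you change the basis set on that line, to PBE0-D3(BJ)/def2-TZVP? With B3LYP-D3(BJ)/def2-SVP as the reference, PBE0-D3(BJ)/def2-TZVP//B3LYP-D3(BJ)/def2-SVP gives a barrier, counted from the separated molecules, that is 3.0 kcal/mol higher, in electronic energy in the gas phase. One level remains, M06-2X/6-311+G(d,p): with B3LYP-D3(BJ)/def2-SVP as the reference, M06-2X/6-311+G(d,p)//B3LYP-D3(BJ)/def2-SVP gives a barrier, counted from the separated molecules, that is 2.8 kcal/mol higher, in electronic energy in the gas phase.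

Now you can place the barriers themselves, in that same order. How high is the saddle point at the geometry's own level? The calculation gives a barrier of 7.9 kcal/mol above the separated molecules, in electronic energy at B3LYP-D3(BJ)/def2-SVP in the gas phase. Your opening single point comes out with a barrier of 17.6 kcal/mol above the separated molecules, in electronic energy at B3LYP/6-31G(d)//B3LYP-D3(BJ)/def2-SVP in the gas phase. The next level in the line has a barrier of 7.3 kcal/mol above the separated molecules, in electronic energy at PBE0-D3(BJ)/def2-SVP//B3LYP-D3(BJ)/def2-SVP in the gas phase. With the basis set changed, you read a barrier of 10.9 kcal/mol above the separated molecules, in electronic energy at PBE0-D3(BJ)/def2-TZVP//B3LYP-D3(BJ)/def2-SVP in the gas phase. The remaining level stands at a barrier of 10.7 kcal/mol above the separated molecules, in electronic energy at M06-2X/6-311+G(d,p)//B3LYP-D3(BJ)/def2-SVP in the gas phase.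

What about the other end of the path, the product? Go through the reaction energies in the same order. The geometry's own level has a -26.6 kcal/mol reaction energy between the separate, relaxed molecules of the two sides, in electronic energy at B3LYP-D3(BJ)/def2-SVP in the gas phase. Your opening single point yields a -18.9 kcal/mol reaction energy between the separate, relaxed molecules of the two sides, in electronic energy at B3LYP/6-31G(d)//B3LYP-D3(BJ)/def2-SVP in the gas phase. Next in the line stands a -34.1 kcal/mol reaction energy between the separate, relaxed molecules of the two sides, in electronic energy at PBE0-D3(BJ)/def2-SVP//B3LYP-D3(BJ)/def2-SVP in the gas phase. The changed basis set brings a -29.5 kcal/mol reaction energy between the separate, relaxed molecules of the two sides, in electronic energy at PBE0-D3(BJ)/def2-TZVP//B3LYP-D3(BJ)/def2-SVP in the gas phase. The remaining level has a -31.6 kcal/mol reaction energy between the separate, relaxed molecules of the two sides, in electronic energy at M06-2X/6-311+G(d,p)//B3LYP-D3(BJ)/def2-SVP in the gas phase.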